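`[CH2:6]=[NH+:3][CH2-:5].CC(C)[C:2](C)=[CH2:4]`

C2 carries a methyl group and an isopropyl group and is doubly bonded to C4, a methylene end. The other partner is a chain of three atoms. C6 is a methylene end doubly bonded to N3; N3 bears one hydrogen and the formal positive charge; C5 is a methylene end with the formal negative charge. Neither C5 nor C6 bears any group other than hydrogen.

The reaction as drawn is `[CH2:6]=[NH+:3][CH2-:5].CC(C)[C:2](C)=[CH2:4]>>CC(C)[C@@:2]1(C)[CH2:5][NH:3][CH2:6][CH2:4]1`.

As drawn, from left to right, this step is a 1,3-dipolar cycloaddition of an azomethine ylide to an alkene.

Two bonds form, C6-C4 and C5-C2. They join the ends of the three-atom chain to the two alkene carbons, so a ring of five atoms closes. Around that ring, N3 sits between C5 and C6, C5 is bonded to C2, C6 to C4, and C4 to C2. C6-N3 drops to a single bond, and C4-C2 drops to a single bond. In the drawn product C2 has four carbon neighbours: the methyl group, the isopropyl group, C4 and C5. N3 keeps its hydrogen, and the formal charges are gone. The transition state of this path is endo, its reference group being the methyl group on C2.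

Next, the terms of the calculation. Unless something else is named, an energy here is an electronic energy at B3LYP-D3(BJ)/def2-SVP in the gas phase and a barrier is counted from the complex of the two partners. Bond orders are Wiberg bond orders in the IAO basis and charges are IAO charges. The pairs to watch are C6 with C4 and C5 with C2. 1% of the way along the stretch of the path in which the bonds change, the electronic energy at B3LYP-D3(BJ)/def2-SVP in the gas phase lies 2.2 kcal/mol above the complex of the two partners; C6-C4 measures 2.91 Å (bond order 0.06), C5-C2 measures 2.99 Å (0.05).

How high does the transition state stand above the complex? The climb comes to a barrier of 5.5 kcal/mol above the complex of the two partners, in electronic energy at B3LYP-D3(BJ)/def2-SVP in the gas phase, with a barrier of 6.9 kcal/mol above the complex of the two partners, in electronic energy at ωB97M-V/def2-TZVP//B3LYP-D3(BJ)/def2-SVP in the gas phase beside it.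

Where does the transition state lie along the stretch? 40% of the stretch of the path in which the bonds change lies before the transition state.

How far have C6-C4 and C5-C2 come at that point? Early or late is judged here by the bond orders: on average the two forming bonds have come 25% of their way at the transition state (early under 40%, late over 60%), which makes it early; the place on the way, in per cent of the stretch, is a second measure. In the calculation, the path has a single stage.

Where do C6-C4 and C5-C2 stand once the transition state lies behind them? 51% of the way along the stretch of the path in which the bonds change, the electronic energy at B3LYP-D3(BJ)/def2-SVP in the gas phase lies 4.2 kcal/mol above the complex of the two partners; C6-C4 measures 2.33 Å (bond order 0.40), C5-C2 measures 2.39 Å (0.36). From the point at 51% of that stretch the energy has 63.6 kcal/mol yet to fall to the minimum at the product end of the path. The step has a reaction energy of -59.4 kcal/mol between the minima at the two ends of the path, in electronic energy at B3LYP-D3(BJ)/def2-SVP in the gas phase.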